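How high is the barrier when a benzene ring has to swing through the plane of the heteroaromatic system that carries it? The source of geometries and energies is the neural network potential OrbMol v2. The question is put here to a pair of drawings. The first is `CC(C)C[NH:1][c:3]1nc2cccc[c:4]2[n:2]1-[c:7]1[c:5](O)ccc[cH:8]1`, molecule A, a benzimidazole whose ring nitrogen N2 carries a hydroxyphenyl ring through C7, and whose C3, the carbon between the ring nitrogens, carries an isobutylamino group through N1. The second is `O=C(O)Cn1c(=O)c2noc([CH3:14])[c:18]2[c:13](-[c:15]2[c:9]([N+:10]([O-])=[O:12])ccc[cH:11]2)[n:17]1`, molecule B, a pyridazinone fused to an isoxazole, with a carboxymethyl group on the ring nitrogen beside the carbonyl, a methyl group on the isoxazole, and a nitrophenyl ring attached to C13 through C15. The step, each time, is a biaryl-type turn through the plane. What is alike at the moving part is the plan: in each drawing, a benzene ring with one substituent beside the axis meets a pair of fused rings by one single bond. What differs there is the kind of bond, for N2-C7 joins a ring nitrogen to carbon, whereas C15-C13 joins carbon to carbon, and the substituent is a hydroxy group in the first drawing and a nitro group in the second. The molecules differ in more than the groups next to the axis. The isobutylamino chain, the carboxymethyl group and the isoxazole all lie in the comparison as well.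

Four atoms frame each axis, and the reading begins with what they carry. Of the four atoms beside the axis of molecule A, C4 belongs to a fused ring, C3 bears a nitrogen substituent, C8 bears a hydrogen and C5 bears a hydroxy group. Going through the plane brings C3 of molecule A past C8 and C4 past C5. Read electronic energy, gas phase, counted from the starting form. The turn demands a climb of 20.4 kcal/mol to the saddle point for molecule A. One starting conformer of each molecule was followed. End minus start of molecule A comes to 0.9 kcal/mol, and the two count as level. The angle between the two ring planes of molecule A moves from about 65° through 16° at the transition state to about 70°. In this drawing, N1 is the amine nitrogen on C3, and H8 is the hydrogen on C8. On the edge where C3 of molecule A faces C8, the closest contact at the transition state is N1···H8 at 2.06 Å.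

The second drawing is read in the same order. Next to the axis of molecule B, C9 bears a nitro group, C11 bears a hydrogen, C18 belongs to a fused ring and N17 is bare. In the flat form of molecule B C9 lines up with N17, and C11 with C18. The profile gives a saddle point 9.1 kcal/mol above the start for molecule B and 8.0 kcal/mol for the reverse step of molecule B. Counted from the start, the final form of molecule B is 1.1 kcal/mol higher. The twist about C15-C13 of molecule B is about 85° in the form it leaves, 2° at the transition state and about 85° in the form it reaches. At the transition state the torsion C9-C15-C13-C18 of molecule B comes to 178°. C15-C13 of molecule B stays at 1.49 Å throughout. The angle C15-C13-C18 of molecule B reads 128° at the transition state, against 122° in the form it leaves and 122° in the form it reaches. Here N10 is the nitrogen of the nitro group on C9, H11 sits on C11, and H14 sits on the methyl group of the isoxazole. At the transition state, where C9 of molecule B meets N17, N10···N17 is down to 2.54 Å. At the transition state, where C11 of molecule B meets C18, H11···H14 is down to 2.04 Å. A turn about C9-N10 of molecule B comes with the motion. The potential learned to reproduce ωB97M-V/def2-TZVPD energies and forces. Both paths were treated alike, from the form each leaves to the form each reaches. One saddle point was located for each molecule, and no further one was sought. Set side by side, the paths give one last comparison. Molecule B passes over a barrier 11.3 kcal/mol lower than that of molecule A.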